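`C[c:6]1[n:2][n:1][cH:4][n:5][n:8]1.O=[N+]([O-])[CH:10]=[CH2:9]>>C[C@:6]12[N:2]=[N:1][C@H:4]([N:5]=[N:8]1)[CH2:9][C@@H:10]2[N+](=O)[O-]`

`C[c:6]1[n:2][n:1][cH:4][n:5][n:8]1.[CH2:10]=[CH2:9]>>C[C@@:6]12[N:2]=[N:1][C@@H:4]([N:5]=[N:8]1)[CH2:9][CH2:10]2`

The two reactions drawn here belong to one class: read from left to right, each is a Diels-Alder reaction of an azine with an alkene or allene.

The single change between the two structures stands on C10: the nitro member has a nitro group there, the hydrogen member a hydrogen. The alkene is nitroethene in the nitro member and ethene in the hydrogen member, with C10 and C9 joined by a double bond. The azine is the same molecule in both: a methyl tetrazine, a six-membered ring of four nitrogen atoms and two carbon atoms. C6 bears the methyl group and C4 a hydrogen, and these two carbons stand opposite each other in the ring, with N2 and N1 on one side and N8 and N5 on the other.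

In both members two bonds form, C6-C10 and C4-C9, and no bond breaks outright. C10-C9 drops to a single bond. N2-N1 rises to a double bond, and N8-N5 rises to a double bond. C6-N8, C6-N2, N5-C4 and N1-C4 each drop to a single bond. The nitro group sits directly on a reacting atom, C10, the carbon that bonds to C6.

Each product is a bridged bicycle with C6 and C4 as bridgeheads, joined through N2-N1, through N8-N5 and through C10-C9. Every atom of both partners stays in it. The nitro member's product keeps the nitro group on C10, next to the bridgehead C6; in the hydrogen member's product, C10 and C9 are both methylene groups.

Each structure is the one optimised at B3LYP-D3(BJ)/def2-SVP, whatever the level of its energy; for either member a barrier is the height above the separated molecules; all barriers here are electronic energies in the gas phase; which barrier is the lower is said only for gaps over 1.0 kcal/mol.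

The nitro member comes to a barrier of 10.6 kcal/mol at B3LYP-D3(BJ)/def2-SVP, the hydrogen member to one of 8.6 kcal/mol: the two lie 2.0 kcal/mol apart, and the hydrogen member has the lower barrier.

At B3LYP-D3(BJ)/def2-TZVP the calculation gives 14.9 kcal/mol for the nitro member and 11.4 kcal/mol for the hydrogen member, a gap of 3.5 kcal/mol with the hydrogen member as the lower.

With the change of level the nitro member's barrier moves by +4.3 kcal/mol and the hydrogen member's by +2.8 kcal/mol; the gap, the hydrogen member's barrier less the nitro member's, goes from -2.0 kcal/mol to -3.5 kcal/mol: a move of 1.5 kcal/mol.

Across 406 counted pairs of 314 reactions in this class, the sizes of the moves have these medians: 4.3 kcal/mol for a barrier, 0.6 kcal/mol for a gap; for eight of ten gaps the move is 1.3 kcal/mol or less; counted over the 254 pairs whose gap is called at B3LYP-D3(BJ)/def2-SVP: the same order at B3LYP-D3(BJ)/def2-TZVP in 203, the other order in none, too close to call in 51; this pair is among those counted.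

With a further pair of the class in view, the estimate of the gap at B3LYP-D3(BJ)/def2-TZVP is the gap at B3LYP-D3(BJ)/def2-SVP, to within 1.3 kcal/mol in eight cases of ten; against a gap's 0.6 kcal/mol, a barrier's own median move is 4.3 kcal/mol: twice as much or more; how true either level is lies outside these numbers.

The gap of this pair moves by 1.5 kcal/mol, which lies beyond the 1.3 kcal/mol of eight in ten; the pair's order holds: the hydrogen member has the lower barrier at B3LYP-D3(BJ)/def2-SVP and at B3LYP-D3(BJ)/def2-TZVP.

How often such an estimate holds was counted on some computed cases of the class; for further cases it may hold less often.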